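We begin with what the forecaster could see. On the board stand the drawn structures and the bonds that change. Hidden from it is every number of the calculation: every energy, every length, every charge.

We write the reaction out: `C/[N:8]=[N+:3](\C)[N-:4]C(=O)C(F)(F)F.CS[C:7]#[C:1]C>>CS[C:7]1=[C:1](C)[N:4](C(=O)C(F)(F)F)[N:3](C)[N:8]1C`.

As drawn, from left to right, this step is a 1,3-dipolar cycloaddition of an azimine to an alkyne.

Partner A is `C/[N:8]=[N+:3](\C)[N-:4]C(=O)C(F)(F)F`, which bears N3, N4 and N8, and partner B is `C[C:1]#[C:7]SC`, which bears C1 and C7.

Let us walk round the drawing, slowly. In partner A the chain of nitrogens runs N8, N3, N4. N8 bears a methyl group, N3 bears a methyl group and the formal positive charge, and N4 bears the formal negative charge and the trifluoroacetyl group. In partner B the triple bond joins C7 and C1. C7 bears the methylthio group and C1 bears a methyl group. N8-C7 and N4-C1 form, so a ring of five atoms closes. In the drawn product C7 and C1 are joined by a double bond, and N8, N3 and N4 are linked by single bonds.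

Now the forecaster's line of thought. The forecaster reasoned that the trifluoroacetyl group on N4 would pull electron density out of the dipole. It reasoned that the methylthio group on C7 would raise the filled orbital of the alkyne. The forecaster expected that filled orbital to pair with the empty orbital of the dipole. It thought that this pairing should be reasonably favourable, and that the azimine should be an intrinsically reactive dipole. The barrier should then lie above that of a very easy reaction and below that of a sluggish one.

The forecaster judged N8 the more electrophilic terminus. It reasoned that C7 should tolerate developing charge best, next to the sulfur. N8-C7 should therefore be the shorter forming bond at the transition state, and N4-C1 should stay clearly longer. Both distances should stay beyond the final bond lengths, and the triple bond should be only partly perturbed. The forecaster concluded that the transition state would be central.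

With that on the board, we turn to the calculation. Energies are given in electronic energy with zero-point energy at ωB97M-V/def2-TZVP//B3LYP-D3(BJ)/def2-SVP in the gas phase, unless something else is named, and a barrier is counted from the separated molecules. Following the partners along the computed route to the ring, we learn that the path runs in one stage. The saddle point on that route has a single imaginary frequency of 352i cm-1.

How high is it? Keeping the structures of the saddle point and of the minima on both sides as B3LYP-D3(BJ)/def2-SVP gave them, the barrier in electronic energy with zero-point energy above the separated molecules in the gas phase is 6.2 kcal/mol at B3LYP-D3(BJ)/def2-SVP, 18.0 kcal/mol at B3LYP/6-31G(d), 16.4 kcal/mol at M06-2X/def2-TZVP, 10.6 kcal/mol at ωB97X-D/def2-SVP and 14.1 kcal/mol at ωB97M-V/def2-TZVP. The blind forecast of 16.0 kcal/mol for the barrier in electronic energy with zero-point energy above the separated molecules at ωB97M-V/def2-TZVP//B3LYP-D3(BJ)/def2-SVP in the gas phase was 1.9 kcal/mol too high, which counts as a hit. For the step as a whole, we arrive at a reaction energy in electronic energy with zero-point energy between the separate, relaxed molecules of the two sides at ωB97M-V/def2-TZVP//B3LYP-D3(BJ)/def2-SVP in the gas phase that comes to -60.3 kcal/mol.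

Now the geometry of the saddle point, one forming bond at a time. The optimised structure has N8-C7 measuring 2.13 Å at the transition state. The forecast of 2.10 Å for N8-C7 was 0.03 Å too short, which counts as a hit. At the other terminus the structure shows N4-C1 measuring 2.18 Å. The forecast of 2.35 Å for N4-C1 was 0.17 Å too long. For scale, the route ends with N8-C7 measuring 1.41 Å at the product end of the path and N4-C1 measuring 1.44 Å. Of the stretching of the two forming bonds in the imaginary mode, N8-C7 makes up 53%, and of the stretching of the two forming bonds in the imaginary mode, N4-C1 makes up 47%.

What does it cost the partners to reach this shape? The electronic distortion energy of partner B at B3LYP-D3(BJ)/def2-SVP in the gas phase, 15.0 kcal/mol, is larger than that of partner A, 13.0 kcal/mol. Set against that stands an electronic interaction energy of -22.8 kcal/mol between the two distorted partners at the transition state at B3LYP-D3(BJ)/def2-SVP in the gas phase.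

For the bonds themselves, by bond order is meant the Wiberg bond order in the IAO basis, by charge the IAO charge, at B3LYP-D3(BJ)/def2-SVP. At the saddle point the two new bonds carry a bond order of 0.35 for N8-C7 at the transition state and a bond order of 0.30 for N4-C1. Within the partners we find a bond order of 1.32 for N8-N3, a bond order of 2.34 for C7-C1 and a bond order of 1.21 for N3-N4.

How far have the forming bonds come? N8-C7 has made 33% of its change in bond order, and N4-C1 has made 30% of its change in bond order. The two forming bonds have made 31% of their change in bond order on average. The blind forecast that the transition state would be central does not hold: the saddle point is early.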